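I start where the forecaster started. The forecaster thought of a cycloaddition on seeing a furan ring next to a quinone. I write the two molecules down: partner A is `Cl[c:3]1[cH:1][cH:4][cH:6]o1`, which bears C1, C3, C4 and C6, and partner B is `O=C1C=CC(=O)[C:9](F)=[CH:7]1`, which bears C7 and C9. C3 bears the chlorine. C9 bears the fluorine. C6 and C7 each bear a hydrogen. The new bonds are C3-C9 and C6-C7. C1-C4 rises to a double bond. C3-C1 drops to a single bond, and C4-C6 and C9-C7 do likewise. The six reacting atoms form one ring at the saddle point, and the approach is endo.

Now the reasoning toward the lengths. The forecaster reasoned that the chlorine would push lone-pair density across the ring toward C6. It reasoned that C6 should therefore be the nucleophilic end of the diene. The forecaster argued that the two carbonyl groups would polarize the double bond of the quinone. It thought that the fluorine would donate to C9 and that C7 would be the site open to attack, but it probably had the polarity backwards, since the fluorine's donation enriches the far carbon, C7. The forecaster concluded that C6-C7 should be the tighter contact at the saddle point. It expected C3-C9 to stay long, joining two carbons that each bear a halogen.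

Next the height. The forecaster thought that the furan would pay for bending toward its partner. It judged that the quinone should be a strong electrophile and that the fluorine would add to this. It assumed that the chlorine would cost the diene only a mild loss of reactivity. The barrier it expected was a moderate one.

Then the place on the path. The forecaster reasoned that one bond would still be long and that the rings would be little distorted. It concluded that the saddle point should be early.

I turn to the calculation, geometry before energy. I take the halogen-bearing pair of carbons. The optimised structure has C3-C9 measuring 2.21 Å at the transition state. The forecast of 2.55 Å for C3-C9 is 0.34 Å longer than the calculated value. I go to the other pair. Here I find C6-C7 measuring 1.94 Å. On this contact, the forecast of 2.10 Å for C6-C7 is 0.16 Å longer than the calculated value.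

How far have the bonds come? I fix the meaning of the terms: charges are IAO charges and bond orders are Wiberg bond orders in the IAO basis, at B3LYP-D3(BJ)/def2-SVP. Averaged over both contacts, the two forming bonds have made 48% of their change in bond order on average at the transition state. The same analysis gives a synchronicity of 0.80 at the transition state. As to where the saddle point lies, the blind forecast that the transition state would be early does not hold: the saddle point is central.

What does the bending cost? I need a convention for energies: what follows is electronic energy at ωB97M-V/def2-TZVP on geometries from B3LYP-D3(BJ)/def2-SVP in the gas phase wherever nothing else is named, with each barrier counted from the separated molecules. For the two partners, the electronic distortion energy of partner A at B3LYP-D3(BJ)/def2-SVP in the gas phase, 26.4 kcal/mol, is larger than that of partner B, 16.3 kcal/mol. Against that cost stands an electronic interaction energy of -27.0 kcal/mol between the two distorted partners at the transition state at B3LYP-D3(BJ)/def2-SVP in the gas phase.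

The height remains. At the geometry level I read a barrier in electronic energy above the separated molecules at B3LYP-D3(BJ)/def2-SVP in the gas phase that comes to 15.6 kcal/mol. The single-point energy yields a barrier in electronic energy above the separated molecules at ωB97M-V/def2-TZVP//B3LYP-D3(BJ)/def2-SVP in the gas phase that comes to 18.0 kcal/mol. For the height, the blind forecast of 15.0 kcal/mol for the barrier in electronic energy above the separated molecules at ωB97M-V/def2-TZVP//B3LYP-D3(BJ)/def2-SVP in the gas phase lies 3.0 kcal/mol under the calculated value.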